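Which bonds have to be made here, and which atoms carry them? Read them off the reaction as drawn: `CC(=O)[N-:9]/[N+:1](C)=[N:7]/C(F)F.CS[C:5]#[CH:4]>>CS[C:5]1=[CH:4][N:7](C(F)F)[N:1](C)[N:9]1C(C)=O`.

The step drawn here, read from left to right, is a 1,3-dipolar cycloaddition of an azimine to an alkyne.

The bonds to make are N7-C4 and N9-C5, two new bonds between the two molecules. What are those molecules? One of them, `CC(=O)[N-:9]/[N+:1](C)=[N:7]/C(F)F`, is an open chain of three nitrogens: N9, N1 and N7. What does each nitrogen carry? N9 bears the formal negative charge and an acetyl group, and a single bond joins it to N1. N1 bears the formal positive charge and a methyl group, and a double bond joins it to N7. N7 carries a difluoromethyl group.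

The other molecule, `[CH:4]#[C:5]SC`, holds the triple bond C4-C5. C4 is the end carbon and bears one hydrogen, while C5 bears the sulfur of a methylthio group.

Which end bonds to which? As drawn, N7, the nitrogen with the difluoromethyl group, bonds to C4, the carbon with the hydrogen. N9, the nitrogen with the acetyl group, bonds to C5, the carbon with the sulfur.

What else must change? No bond breaks in the drawing. N7-N1 drops to a single bond. C4-C5, a triple bond on the left, stands as a double bond on the right.

The product, `CS[C:5]1=[CH:4][N:7](C(F)F)[N:1](C)[N:9]1C(C)=O`, has a new five-membered ring of N7, N1, N9, C5 and C4, and both formal charges are gone. The ring atoms bear the same groups as in the two molecules: difluoromethyl on N7, methyl on N1, acetyl on N9, methylthio on C5 and hydrogen on C4.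

In this class two molecules meet at the saddle point; level, geometries and harmonic frequencies: B3LYP-D3(BJ)/def2-SVP; ideal gases, 298.15 K, 1 atm each; barriers count from the separated molecules. The Gibbs free energy of activation is the electronic barrier plus the changes in zero-point energy and thermal enthalpy, plus the entropy term, which is minus the temperature times the change in entropy. In electronic energy 6.2 kcal/mol, in free energy 20.1 kcal/mol: this reaction's correction comes to +13.9 kcal/mol. Two molecules become one unit at the saddle point, so free motion turns into vibration: the entropy term alone comes to +13.4 kcal/mol. 338 reactions counted for the class: a median correction of +13.7 kcal/mol, four in five between +12.1 kcal/mol and +14.7 kcal/mol; here it lies inside that range. For a further reaction of the class: its electronic barrier plus 13.7 kcal/mol, margin 1.6 kcal/mol: enough in at least four of five counted reactions. For this reaction the sum is 19.9 kcal/mol, the computed barrier 20.1 kcal/mol: a gap of 0.2 kcal/mol, inside the margin. With the geometries unchanged, a better level, ωB97M-V/def2-TZVP, gives this step an electronic barrier of 13.6 kcal/mol.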